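`Clc1cccc(/[CH:8]=[S+:4]/[O-:2])c1.CS[C:9]#[C:7]C`

Notes to self on this one. Five atoms make up the ring in which the bonds change: C8, S4 and O2 from one molecule, C7 and C9 from the other. The reaction as drawn is `Clc1cccc(/[CH:8]=[S+:4]/[O-:2])c1.CS[C:9]#[C:7]C>>CS[C:9]1=[C:7](C)[O:2][S:4][C@@H:8]1c1cccc(Cl)c1`.

The first molecule, `[O-:2]/[S+:4]=[CH:8]/c1cccc(Cl)c1`, is a sulfine. C8 is double-bonded to S4, S4 carries O2, and the drawing puts a plus charge on S4 and a minus charge on O2. C8 has one hydrogen and one aryl ring, and that ring has a chlorine meta to C8. As drawn, the aryl ring stands trans to O2 across the double bond.

The second molecule, `C[C:7]#[C:9]SC`, is an alkyne, with C9 and C7 joined by the triple bond. C9 carries a methylthio group, attached through its sulfur, and C7 carries a methyl group. Neither alkyne carbon has a hydrogen.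

Now the changes. C8-C9 forms, joining the aryl-bearing carbon to the carbon with the methylthio group. O2-C7 forms, joining the oxygen to the carbon with the methyl group. In the same step, C8-S4 drops to a single bond and C9-C7 drops to a double bond. The formal charges on S4 and O2 are gone from the drawn product.

The product is `CS[C:9]1=[C:7](C)[O:2][S:4][C@@H:8]1c1cccc(Cl)c1`, a neutral five-membered ring. Reading round it: C9, C7, O2, S4, C8, and back to C9. C9 still holds the methylthio group and C7 still holds the methyl group, so both groups sit on the ring double bond. C8 now has four single bonds, to hydrogen, the aryl ring, S4 and C9, and is drawn as a stereocentre with a defined configuration. The chlorine stays meta on the untouched aryl ring.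

A card of this reaction's class is counted over 39 reactions that we have computed ourselves, each with a path that joins its two ends; each is, as drawn, a 1,3-dipolar cycloaddition of a sulfine (a thiocarbonyl oxide) to an alkyne; all of them pair a thiocarbonyl S-oxide with a disubstituted alkyne, and vary in the group trans to the oxygen on the thiocarbonyl S-oxide's hydrogen-bearing carbon and in the group on the triple bond across from the methyl group; the same holds of this reaction, which is not one of them. A barrier counts from the separated molecules; all energies are electronic, at ωB97M-V/def2-TZVP//B3LYP-D3(BJ)/def2-SVP in the gas phase. The card's barriers have a median of 21.2 kcal/mol, which is the card's estimate for this reaction; eight of ten lie between 17.9 kcal/mol and 24.1 kcal/mol. As an estimate for a member left out, the median of the others has a mean absolute error of 2.0 kcal/mol; for 49% of the members it lies within two kcal/mol. This reaction's barrier from the calculation itself is 16.5 kcal/mol. That lies under the lower end of the span of the card's middle eight tenths. The estimate is 4.7 kcal/mol too high; this miss is larger than the card's mean error, 2.0 kcal/mol. At the saddle point, for C8-C9 eight of ten of the card's reactions have 2.16 Å to 2.31 Å; their median, the estimate, is 2.28 Å, and the calculation gives 2.26 Å, 0.02 Å from it; for O2-C7 eight of ten of the card's reactions have 2.09 Å to 2.28 Å; their median, the estimate, is 2.20 Å, and the calculation gives 2.14 Å, 0.06 Å from it. C8-C9 is the longer of the two forming bonds in the card's estimate and in the calculation alike. As judged by how far its bonds have changed, the saddle point is early.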